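Read the groups off the drawing with me: `C1C[N+:2]([O-:5])=[CH:8]C1.CCC[C:1]#[C:4]C>>CCC[C:1]1=[C:4](C)[C@H:8]2CCC[N:2]2[O:5]1`. On the left you see a ring of five atoms holding N2, which bears O5 and a formal positive charge, while O5 bears the negative one. N2 is double-bonded to C8, a ring carbon with one hydrogen. On the right, what sits on the triple bond? C1 carries a propyl group and C4 carries a methyl group.

As drawn, from left to right, this step is a 1,3-dipolar cycloaddition of a nitrone to an alkyne.

Which bonds must change? Two bonds form, C8-C4 and O5-C1. C8-N2 drops to a single bond, and C1 and C4 are joined by a double bond in the product, where two five-membered rings share C8 and N2.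

What should you look for in the energy? The forecaster reasoned that both alkyne carbons carried substituents that would bend back at the transition state, and that this would nudge the barrier upward. The forecaster thought that the nitrone ring was locked in the needed geometry, and that this would spare a conformational penalty. The forecaster reasoned that trading two pi bonds for two sigma bonds would run strongly downhill, and that the weak ring around the nitrogen-oxygen bond would offset part of that.

How high is the climb, then? What follows is electronic energy at ωB97M-V/def2-TZVP on geometries from B3LYP-D3(BJ)/def2-SVP in the gas phase, with each barrier counted from the separated molecules, wherever nothing else is named. The calculation puts the step at a barrier that comes to 15.3 kcal/mol in electronic energy above the separated molecules at ωB97M-V/def2-TZVP//B3LYP-D3(BJ)/def2-SVP in the gas phase. The blind forecast of 18.0 kcal/mol for the barrier in electronic energy above the separated molecules at ωB97M-V/def2-TZVP//B3LYP-D3(BJ)/def2-SVP in the gas phase proved 2.7 kcal/mol too high.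

Now walk through the kinds of energy for this same saddle point. Next on the ladder stands a barrier that comes to 16.3 kcal/mol in electronic energy with zero-point energy above the separated molecules at ωB97M-V/def2-TZVP//B3LYP-D3(BJ)/def2-SVP in the gas phase. Enthalpy brings a barrier that comes to 15.8 kcal/mol in enthalpy above the separated molecules at ωB97M-V/def2-TZVP//B3LYP-D3(BJ)/def2-SVP in the gas phase. Free energy comes in with a barrier that comes to 29.9 kcal/mol in free energy (harmonic, 1 atm) above the separated molecules at ωB97M-V/def2-TZVP//B3LYP-D3(BJ)/def2-SVP in the gas phase.

What about the soft vibrations? In the treatment after Grimme, each vibration's entropy lies between that of a harmonic oscillator and that of a free rotor, the softer the vibration the closer to the rotor, while zero-point energy and enthalpy stay harmonic. That treatment gives a barrier that comes to 30.0 kcal/mol in free energy (low modes after Grimme, 1 atm) above the separated molecules at ωB97M-V/def2-TZVP//B3LYP-D3(BJ)/def2-SVP in the gas phase.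

And the standard state? The harmonic treatment then gives a barrier that comes to 28.0 kcal/mol in free energy (harmonic, 1 M) above the separated molecules at ωB97M-V/def2-TZVP//B3LYP-D3(BJ)/def2-SVP in the gas phase. The treatment after Grimme gives a barrier that comes to 28.1 kcal/mol in free energy (low modes after Grimme, 1 M) above the separated molecules at ωB97M-V/def2-TZVP//B3LYP-D3(BJ)/def2-SVP in the gas phase.

Where does the step lead? The geometry method assigns a reaction energy of -37.5 kcal/mol in electronic energy between the minima at the two ends of the path at B3LYP-D3(BJ)/def2-SVP in the gas phase. The path also has a reaction energy of -41.2 kcal/mol in electronic energy between the minima at the two ends of the path at ωB97M-V/def2-TZVP//B3LYP-D3(BJ)/def2-SVP in the gas phase. The step shows a reaction energy of -48.8 kcal/mol in electronic energy between the separate, relaxed molecules of the two sides at ωB97M-V/def2-TZVP//B3LYP-D3(BJ)/def2-SVP in the gas phase. The blind forecast of -36.0 kcal/mol for the reaction energy in electronic energy between the separate, relaxed molecules of the two sides at ωB97M-V/def2-TZVP//B3LYP-D3(BJ)/def2-SVP in the gas phase proved 12.8 kcal/mol too high.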